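`N[c:6]1o[cH:7][c:5](O)[c:9]1N`

Reading this as a synthetic chemist, I start with the substituents on the furan ring. C6 bears an amino group and stands next to the ring oxygen, C9 beside it bears another amino group, C5 bears a hydroxyl group, and C7, on the other side of the oxygen, bears a hydrogen: `N[c:6]1o[cH:7][c:5](O)[c:9]1N>>N[C@:6]12O[C@H:7]1[C:5](O)=[C:9]2N`. A class here gathers steps in which the same bonds change; in this step a carbon-carbon bond forms, an aromatic carbon-carbon bond becomes a double bond, two aromatic carbon-carbon bonds become single bonds and two aromatic carbon-oxygen bonds become single bonds; its fellow members are steps that start from one molecule, from a public data set, recomputed here. The sorting looks at the changing bonds and at which of them share an atom, at nothing beyond in the molecule; the members hold up to 10 non-hydrogen atoms.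

The reactant is drawn with two ring double bonds, C6-C9 and C5-C7, joined by the single bond C5-C9, and the ring oxygen links C6 to C7. The step takes one molecule to an isomer. The only new bond, C6-C7, forms across the ring between the two carbons attached to the oxygen. C6-C9 drops to a single bond, C5-C7 drops to a single bond, and C5-C9 rises to a double bond.

The product is a bicycle: a three-membered ring of two carbons and one oxygen shares an edge with a four-membered ring of carbon alone. C6 now bears its amino group, the oxygen, C7 and C9, and C7 bears its hydrogen, the oxygen, C5 and C6. Both are stereocentres as drawn. The hydroxyl group on C5 and the amino group on C9 now stand on the new double bond.

The two barriers are taken from the minimum at the reactant end of the path; one level serves throughout, B3LYP-D3(BJ)/def2-SVP in the gas phase, for geometries and harmonic frequencies too; in this class one molecule passes through the saddle point. At absolute zero the vibrations still hold energy, the zero-point energy; its change up to the saddle point corrects the electronic barrier. This step's barrier goes from 78.4 kcal/mol in electronic energy to 76.2 kcal/mol with zero-point energy: by -2.2 kcal/mol. 57 steps counted for the class: a median correction of -2.8 kcal/mol, four in five between -3.2 kcal/mol and -2.1 kcal/mol; this step's correction lies inside that range. For a further step of the class: its electronic barrier less 2.8 kcal/mol, margin 0.7 kcal/mol: enough in at least four of five counted steps. Checked on this step itself: 75.6 kcal/mol from the rule, 76.2 kcal/mol from the calculation, a distance of 0.6 kcal/mol, inside the margin.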